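The forecaster saw the structures, the bonds that change, the level and the medium. It saw no barrier, no length and no charge from the calculation. The step as drawn is `C[Si](C)(C)[C@H:5]([CH2:7][CH:6]=[CH2:2])[C:8](F)=[CH2:9]>>C[Si](C)(C)/[CH:5]=[C:8](\F)[CH2:9][CH2:2][CH:6]=[CH2:7]`. The step drawn here, read from left to right, is a Cope rearrangement.

Start with the reactant. C5 carries the trimethylsilyl group and is joined to both C7 and C8. C8 carries the fluorine and a double bond to C9. C7 is a methylene group leading to C6, and C6 has a double bond to C2. Read along the chain, the six carbons run C2, C6, C7, C5, C8, C9, with a double bond at each end. The drawing asks for two bonds to change outright: C7-C5 breaks and C2-C9 forms. C6-C7 and C5-C8 each rise to a double bond, while C2-C6 and C8-C9 each drop to a single bond. In the product the silyl group and the fluorine stand on the two carbons of the double bond C5-C8.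

The forecaster pictured the two allyl halves eclipsed over one another in a boat. The parent process was thought to give the base value for a chair. It reasoned that the boat should add to that value. It expected the silyl group on C5 to offset part of that addition. The forecaster argued that the silyl group should steady a radical-like centre at C5 and favour the product somewhat. It expected the same group to stretch the breaking bond C7-C5 past the forming bond C2-C9. The forecaster thought the fluorine on C8 would have only a small effect on the ring. It expected a roughly symmetric ring with both bonds in the range of partly made carbon-carbon bonds. The forecaster concluded that the transition state would be central between reactant and product.

The setting, unless another is named: electronic energy, ωB97M-V/def2-TZVP//B3LYP-D3(BJ)/def2-SVP, the gas phase, with a barrier measured from the reactant at its lowest located minimum. The balance of the step comes to a reaction energy of -3.4 kcal/mol at ωB97M-V/def2-TZVP//B3LYP-D3(BJ)/def2-SVP in the gas phase, in electronic energy, between the reactant and the product, each at its lowest located minimum. For the climb itself, the calculation arrives at a barrier of 41.7 kcal/mol at ωB97M-V/def2-TZVP//B3LYP-D3(BJ)/def2-SVP in the gas phase, in electronic energy, above the reactant at its lowest located minimum. The blind forecast of 38.0 kcal/mol for the barrier in electronic energy above the reactant at its lowest located minimum at ωB97M-V/def2-TZVP//B3LYP-D3(BJ)/def2-SVP in the gas phase turned out 3.7 kcal/mol too low. As for the route, the path has a single stage.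

Now the geometry. At the saddle point the six atoms of the ring lie roughly as in the boat form of cyclohexane. Along the path, the link between the two chain ends shows C2-C9 measuring 1.55 Å at the product end of the path and C2-C9 measuring 2.23 Å at the transition state. The forecast of 2.18 Å for C2-C9 turned out 0.05 Å too short, which counts as a hit. The central link of the chain shows C7-C5 measuring 1.56 Å at the reactant end of the path and C7-C5 measuring 2.20 Å at the transition state. The forecast of 2.28 Å for C7-C5 turned out 0.08 Å too long, which counts as a hit.

Distances are one measure, and the electrons give another. By bond order is meant the Wiberg bond order in the IAO basis, by charge the IAO charge, at B3LYP-D3(BJ)/def2-SVP. The two bonds of the ring that are made and broken stand at C2-C9 with a bond order of 0.38 at the transition state and C7-C5 with a bond order of 0.41. Of the two bonds that the drawing turns from single to double, the calculation has C6-C7 with a bond order of 1.45 and C5-C8 with a bond order of 1.40. Of the two that the drawing turns from double to single, it has C2-C6 with a bond order of 1.49 and C8-C9 with a bond order of 1.46.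

The charges come next, each reactant value beside the saddle-point value. The silicon-bearing end of the breaking bond carries a charge of -0.39 e on C5 at the reactant end of the path and a charge of -0.44 e on C5 at the transition state. The other end of that bond carries a charge of -0.23 e on C7 at the reactant end of the path and a charge of -0.25 e on C7 at the transition state. One end of the forming bond carries a charge of -0.29 e on C2 at the reactant end of the path and a charge of -0.26 e on C2 at the transition state. Its partner carries a charge of -0.37 e on C9 at the reactant end of the path and a charge of -0.31 e on C9 at the transition state.

How far along the path does the saddle point stand? C2-C9 has made 39% of its change in bond order, and C7-C5 has made 58% of its change in bond order. The two forming and breaking bonds have made 48% of their change in bond order on average. The blind forecast that the transition state would be central holds: the saddle point is central.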